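What happens at the sulfur and the allyl chain in this step, and how high is its barrier?

Let us begin with the drawing, `Fc1ccc(-c2nn3c([S@@:8]([CH2:7][CH:6]=[CH2:3])=[O:1])cc(NC4CCCC4)cc3c2-c2ccnc(NC3CCCC3)n2)cc1>>n1ccc(nc1NC1CCCC1)-c1c2cc(cc(n2nc1-c1ccc(cc1)F)[S:8][O:1][CH2:3][CH:6]=[CH2:7])NC1CCCC1`, and with what hangs on S8. On the left, S8 carries the oxygen O1, the methylene carbon C7 of the allyl chain, and a carbon of a fused two-ring system. Further out on that ring system stand a cyclopentylamino group, a fluorophenyl group and a pyrimidine ring with a second cyclopentylamino group. C7 is joined to C6, and C6 is joined by the double bond to the terminal carbon C3, which carries only hydrogens.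

Now compare the right side. C3-O1 forms and C7-S8 breaks. S8-O1 becomes a single bond, C3-C6 becomes a single bond, and C6-C7 rises to a double bond.

As drawn, the step is a [2,3]-sigmatropic shift of an allyl sulfoxide.

What might one foresee from the structures? The forecaster reasoned that this shift trades a strong sulfur-oxygen bond for a weak one, and that a well-organised shift needs little charge separation. The forecaster argued that this organisation should hold the barrier down despite the bond trade. It expected the fused ring's effects on sulfur to roughly cancel, and it expected the remote groups to act as spectators. The forecaster expected C7-S8 to be stretched well beyond a normal carbon-sulfur bond, and it expected C3-O1 to be clearly longer than a finished single bond.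

Two reference lengths help here: the computation gives C7-S8 at 1.84 Å at the reactant end and C3-O1 measuring 1.45 Å at the end of the path.

How stretched are the two bonds at the transition state? The optimised structure has lengths of 2.00 Å for C3-O1 and 2.42 Å for C7-S8 at the transition state. The forecast of 2.05 Å for C3-O1 came out 0.05 Å too long. The forecast of 2.37 Å for C7-S8 came out 0.05 Å too short.

Next, how far have the bonds changed? GFN2-xTB yielded the bond orders, of Wiberg's kind. The calculation finds a C3-O1 bond order of 0.35 at the saddle and a C7-S8 bond order of 0.35. The allyl carbons show a C6-C7 bond order of 1.50 and a C3-C6 bond order of 1.44. The sulfur-oxygen link shows an S8-O1 bond order of 1.59.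

Now for the height. The scale is gas-phase electronic energy, from the path's first minimum, if nothing else is said. Both geometries and energies are those of OrbMol v2, which is a neural network potential. The climb comes out as a barrier of 23.8 kcal/mol. The blind forecast of 20.5 kcal/mol for the barrier proved 3.3 kcal/mol too low. The barrier belongs to one initial conformer.

As for where the step ends, the computation finds a reaction energy of 1.3 kcal/mol, from one end of the path to the other. The potential was trained to match ωB97M-V with def2-TZVPD. The energy of the saddle point was lowered by three tenths of a kcal/mol, to agree with DFT on similar steps.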